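The bond to be made in `C[C:7]#[N+:9][N-:3]/[C:6](C)=[N:2]/Cc1ccccc1>>C[c:7]1[n:9][n:3][c:6](C)[n:2]1Cc1ccccc1` is C7-N2. As drawn, from left to right, this step is a ring closure of an N-imidoyl nitrile imine to a 4H-1,2,4-triazole. The reactant is an open chain of five labelled atoms, C7, N9, N3, C6 and N2, with C7 and N2 as its ends. C7 carries a methyl group and is triple-bonded to N9, which bears the formal positive charge. N9 is singly bonded to N3, which bears the formal negative charge. N3 is singly bonded to C6, a carbon that carries the second methyl group and a double bond to N2. N2 carries the benzyl group through its methylene end. Closing C7-N2 joins the two ends of the chain, and no bond breaks. In a Kekulé drawing of the product, C7-N9 drops to a double bond, N3-C6 rises to a double bond, and C6-N2 drops to a single bond. The new five-membered ring has no formal charges on N9 and N3, which now stand side by side as ring nitrogens. C7 and C6 each bear a methyl group between two ring nitrogens, and N2 is bonded to C7, C6 and the benzyl methylene. The two barriers are taken from the reactant at its lowest located minimum; one level serves throughout, B3LYP-D3(BJ)/def2-SVP, for geometries and harmonic frequencies too; free energies are for an ideal gas at 1 atm, 298.15 K; in this class one molecule passes through the saddle point. A Gibbs free energy of activation adds to the electronic barrier the changes in zero-point energy, thermal enthalpy and, times minus the temperature, entropy. A correction of +1.2 kcal/mol leads from this step's barrier of 5.1 kcal/mol in electronic energy to 6.3 kcal/mol in free energy. By itself the entropy term is +1.9 kcal/mol: on one molecule's way to the saddle point, translation and nearly all rotation stay as they were. Four in five of 33 counted steps of the class show a correction from +0.4 kcal/mol to +1.2 kcal/mol, median +0.7 kcal/mol; this step's correction lies at the upper end of that range. On a further step of the class add 0.7 kcal/mol to the electronic barrier and keep a margin of 0.5 kcal/mol: that held in at least four of five counted steps. On this step the rule predicts 5.8 kcal/mol, the calculation finds 6.3 kcal/mol, 0.5 kcal/mol away, inside the margin.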